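`F[C:1]([CH:9]=[CH2:6])=[CH2:2].c1csc([CH:8]=[O:3])c1`

On the board we have a diene whose inner carbon C1 carries the group we vary, and an aldehyde whose carbon C8 carries a thiophene ring. C1 sits next to the methylene end C2, and C9 links C1 to the other methylene end, C6. We draw the fluoro member as `C=CC(=C)F` plus `O=Cc1cccs1`, and the whole change as `F[C:1]([CH:9]=[CH2:6])=[CH2:2].c1csc([CH:8]=[O:3])c1>>F[C:1]1=[CH:9][CH2:6][C@H:8](c2cccs2)[O:3][CH2:2]1`. Two bonds form, C6-C8 and C2-O3, and the reacting atoms make a ring of six atoms at the transition state. Around that ring, C9-C1 rises to a double bond, while C6-C9, C1-C2 and C8-O3 each drop to a single bond.

So the varied group stands directly beside C2, the carbon that takes up the oxygen, and C6 lies two bonds from C1. Six members differ at this one position. The methyl member has a saturated carbon on C1. The fluoro, chloro and bromo members have a halogen there. The formyl and cyano members attach through a carbon that carries a multiple bond to oxygen or nitrogen.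

What could we say from these drawings alone? The forecaster reasoned that the aldehyde would be the electron-poor partner. It reasoned that the barrier would depend mainly on how the group on C1 changed the electron richness of the diene and how well that group stabilized charge developing at the forming bond to oxygen. It thought that a methyl group would push density into the diene and would stabilize positive character at C2, and it expected that the methyl member would have the lowest barrier. It judged that the fluoro member would come next because fluorine would be the best lone-pair donor among the halogens. It reasoned that chlorine and bromine would donate less well, with bromo slightly above chloro. The forecaster argued that the formyl and cyano groups would drain density from the diene and would destabilize positive character at C2. It judged that the formyl group could partly decouple from the diene and that the rigidly conjugated cyano group would give the highest barrier of all.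

Now we bring in the calculation. What follows is electronic energy at ωB97M-V/def2-TZVP on geometries from B3LYP-D3(BJ)/def2-SVP in the gas phase wherever nothing else is named, with each barrier counted from the separated molecules. On the height of the six barriers: the blind forecast that the barriers would rise in the order the methyl member, the fluoro member, the chloro member, the bromo member, the formyl member and the cyano member does not hold: in rising order of the barrier in electronic energy above the separated molecules at ωB97M-V/def2-TZVP//B3LYP-D3(BJ)/def2-SVP in the gas phase: the formyl member, 22.9 kcal/mol; the cyano member, 25.2 kcal/mol; the bromo member, 27.9 kcal/mol, and the methyl member, 28.4 kcal/mol, and the chloro member, 28.5 kcal/mol, about the same; the fluoro member, 30.9 kcal/mol. The barriers cover a range of 8.0 kcal/mol between the lowest and the highest value of the barrier in electronic energy above the separated molecules at ωB97M-V/def2-TZVP//B3LYP-D3(BJ)/def2-SVP in the gas phase in the series.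

Now the reaction energies. Across the six members, in rising order of the reaction energy in electronic energy between the separate, relaxed molecules of the two sides at ωB97M-V/def2-TZVP//B3LYP-D3(BJ)/def2-SVP in the gas phase: the formyl member, -26.6 kcal/mol; the cyano member, -23.5 kcal/mol, and the methyl member, -23.4 kcal/mol, and the bromo member, -23.3 kcal/mol, and the chloro member, -23.0 kcal/mol, about the same; the fluoro member, -21.4 kcal/mol. Does the reaction energy go along with the barrier here?

Among the six members, in every pair that differs in both, the lower barrier in electronic energy above the separated molecules at ωB97M-V/def2-TZVP//B3LYP-D3(BJ)/def2-SVP in the gas phase goes with the lower reaction energy between the separate, relaxed molecules of the two sides; in three further pairs the barrier differs though the reaction energy does not.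

Now we walk over to the transition state and its two forming bonds. Bond orders are Wiberg bond orders in the IAO basis and charges are IAO charges, at B3LYP-D3(BJ)/def2-SVP. The transition state is central in all six members. For the bond at C8, in rising order of the length of C6-C8 at the transition state: the fluoro member, 2.08 Å, and the methyl member, 2.09 Å, and the bromo member, 2.11 Å, and the chloro member, 2.11 Å, about the same; the cyano member, 2.30 Å; the formyl member, 2.34 Å. Does the C6-C8 distance go along with the barrier?

Among the six members, in every pair that differs in both, the lower barrier in electronic energy above the separated molecules at ωB97M-V/def2-TZVP//B3LYP-D3(BJ)/def2-SVP in the gas phase goes with the longer C6-C8 distance at the transition state; in three further pairs the barrier differs though that distance does not.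

The bond at the oxygen comes next. The optimised structures have C2-O3 at 1.73 Å at the transition state of the formyl member, C2-O3 at 1.78 Å at the transition state of the cyano member and C2-O3 at 1.94 Å at the transition state of the fluoro member. Beside these we write C2-O3 at 1.96 Å at the transition state of the methyl member, C2-O3 at 1.92 Å at the transition state of the chloro member and C2-O3 at 1.92 Å at the transition state of the bromo member. Does the C2-O3 distance go along with the barrier?

Among the six members, in every pair that differs in both, the lower barrier in electronic energy above the separated molecules at ωB97M-V/def2-TZVP//B3LYP-D3(BJ)/def2-SVP in the gas phase goes with the shorter C2-O3 distance at the transition state; in three further pairs the barrier differs though that distance does not.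

We can also ask how far each bond has come by its bond order. Taking the carbon-carbon bond, in rising order of the share of its change in bond order that C6-C8 has made at the transition state: the formyl member, 30%, and the cyano member, 32%, about the same; the bromo member, 43%, and the chloro member, 43%, and the methyl member, 44%, and the fluoro member, 45%, about the same. For the carbon-oxygen bond, in rising order of the share of its change in bond order that C2-O3 has made at the transition state: the methyl member, 43%, and the fluoro member, 44%, and the bromo member, 45%, and the chloro member, 45%, about the same; the cyano member, 55%, and the formyl member, 59%, about the same. Member by member, at the transition state of the formyl member, C6-C8 is less advanced than C2-O3, and at the transition state of the cyano member, C6-C8 is less advanced than C2-O3. C6-C8 and C2-O3 are about equally far along at the transition state of the fluoro member, and at the transition state of the methyl member, C6-C8 and C2-O3 are about equally far along. At the transition state of the chloro member, C2-O3 and C6-C8 are about equally far along, and at the transition state of the bromo member, C2-O3 and C6-C8 are about equally far along.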